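Start with the groups on the ring in `C=C(C)[C:6]1=[CH:2][C:5](C)(C)[C:4]1=O>>C=C(C)[C:6](=[C:4]=O)[CH:2]=[C:5](C)C`: two methyl groups on one carbon, a carbonyl oxygen on its neighbour, and an isopropenyl group and a single hydrogen on the two alkene carbons.

This step is classed by the bonds that change in it: a carbon-carbon bond breaks, two carbon-carbon single bonds become double bonds and a carbon-carbon double bond becomes a single bond; the other members are steps that start from one molecule, taken from a public data set and computed anew, that share this pattern. The class takes in which changing bonds share an atom and leaves out all else in a structure; in size the members go up to 10 non-hydrogen atoms.

What is the starting molecule? You are looking at a cyclobutenone, a ring of four carbons. C4 is the carbonyl carbon. C5 is the quaternary carbon with the two methyl groups, and it is bonded to C4 and to C2. C6 and C2 share the double bond of the ring, and C6 is also bonded to C4. C6 bears the isopropenyl group, whose own double bond stands directly on C6. C2 bears one hydrogen.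

Which bond breaks? It is C5-C4, the single bond between the carbonyl carbon and the carbon with the two methyl groups, and you can see from the drawing that this opens the ring. What do the other three bonds do? C5-C2 rises to a double bond. C6-C2 drops to a single bond. C4-C6 rises to a double bond.

And the reacting atoms at the saddle point? There C2, C4, C5 and C6 form a ring of four atoms.

What do you have at the end? The product is an open-chain ketene: C4 bears its oxygen and C6 through two adjacent double bonds, and C5 is now an alkene carbon with two methyl groups.

In this class one molecule passes through the saddle point; its barriers here are measured from the minimum at the reactant end of the path, at B3LYP-D3(BJ)/def2-SVP, on that level's own geometries and harmonic frequencies, the gas ideal at 1 atm, 298.15 K. The Gibbs free energy of activation is the electronic barrier plus the changes in zero-point energy and thermal enthalpy, plus the entropy term, which is minus the temperature times the change in entropy. In free energy the barrier of this step reads 24.7 kcal/mol, in electronic energy 26.3 kcal/mol: they differ by the correction, -1.6 kcal/mol. Counted over 35 of the class's steps, the correction has a median of -1.6 kcal/mol; the middle four fifths reach from -2.6 kcal/mol to -1.0 kcal/mol; the step told here lies inside that range. For a further step of the class: its electronic barrier less 1.6 kcal/mol, margin 1.0 kcal/mol: enough in at least four of five counted steps. Checked on this step itself: 24.7 kcal/mol from the rule, 24.7 kcal/mol from the calculation, a distance of 0.0 kcal/mol, inside the margin.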